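Which bonds have to be made and broken in `C=CC[N+:3](=[CH2:6])[O-:7].C[C:2](C(F)(F)F)=[CH2:9]>>C=CC[N:3]1[CH2:6][CH2:9][C@@:2](C)(C(F)(F)F)[O:7]1`?

As drawn, from left to right, this step is a 1,3-dipolar cycloaddition of a nitrone to an alkene.

Two bonds form: C6-C9 and O7-C2. Two drawn double bonds change as well: C6-N3 drops to a single bond, and C9-C2 drops to a single bond. The drawn structures show no bond lost outright, and all five of the labelled atoms stay joined in the product.

What does each molecule bring to these bonds?

In the nitrone `C=CC[N+:3](=[CH2:6])[O-:7]`, N3 carries a formal positive charge, an allyl group, a double bond to the methylene carbon C6 and a single bond to O7, and O7 carries a formal negative charge. The carbon-carbon double bond of the allyl group is drawn the same on both sides of the arrow. In the alkene `[CH2:9]=[C:2](C)C(F)(F)F`, C9 is a methylene end, and C2 bears a methyl group and a trifluoromethyl group.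

Which end of the alkene meets which end of the nitrone?

As drawn, the methylene end C9 joins the methylene carbon C6, and the substituted carbon C2 joins the oxygen O7.

What is new in the product?

The molecule `C=CC[N:3]1[CH2:6][CH2:9][C@@:2](C)(C(F)(F)F)[O:7]1` holds a saturated ring of five atoms, with N3 and O7 bonded to each other inside it. Neither N3 nor O7 carries a formal charge now, and N3 keeps its allyl group. C2 now bears O7, C9, the methyl group and the trifluoromethyl group, and it is drawn as a stereocentre of one defined configuration.

Counted from the separated molecules: electronic energies, gas phase, geometries from B3LYP-D3(BJ)/def2-SVP throughout. The transition state computed for this step is the endo one; the exo one lies lower in energy. Endo and exo go by the alkene's methyl group here, and not by its trifluoromethyl group.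

This step's barrier is 6.1 kcal/mol at B3LYP-D3(BJ)/def2-SVP and 12.4 kcal/mol at ωB97M-V/def2-TZVP: it moves by +6.3 kcal/mol. The class's own record, 299 steps computed alike: a median move of +5.3 kcal/mol, eight of ten from +4.1 kcal/mol to +6.8 kcal/mol: this step lies inside that span. What to allow for on a next step of this class computed alike: 1.5 kcal/mol around the barrier at B3LYP-D3(BJ)/def2-SVP with the class's median added, as in eight of ten or more of these steps. Tried on this step: 11.4 kcal/mol expected, 12.4 kcal/mol found at ωB97M-V/def2-TZVP: off by 1.0 kcal/mol, inside the allowance.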